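`CO[B:1](OC)[C@H:5]1[CH:3]=[CH:8][C:9](F)=[CH:4]1`

Start with what hangs on the ring. The ring has five carbons. C5 carries one hydrogen and the boron B1, and B1 carries two methoxy groups. The ring neighbours of C5 are C3 and C4, each with one hydrogen. Fluorine is on C9, which is bonded to C8 and C4 and has no bond to C5. The ring is drawn with double bonds at C3-C8 and C9-C4.

The step as drawn is `CO[B:1](OC)[C@H:5]1[CH:3]=[CH:8][C:9](F)=[CH:4]1>>CO[B:1](OC)[C@@H:3]1[CH:5]=[CH:4][C:9](F)=[CH:8]1`.

As drawn, from left to right, this step is a [1,5]-sigmatropic shift of a boryl group around a cyclopentadiene ring. The two sides of this step are mirror images of one molecule, which a drawing without stereo marks does not show: the step is degenerate.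

Reading the two drawings against each other, B1-C5 breaks and B1-C3 forms. C5-C4 rises to a double bond and C8-C9 rises to a double bond. C3-C8 drops to a single bond and C9-C4 drops to a single bond.

Anyone planning work with this compound has a few plain questions. How high is the climb for the boron to pass from C5 to C3? Does that number stay put when the method for the energy changes? Does a solvent around the molecule move it? And where does the step end?

what follows is electronic energy at ωB97M-V/def2-TZVP on geometries from B3LYP-D3(BJ)/def2-SVP in the gas phase, with each barrier counted from the reactant at its lowest located minimum, wherever nothing else is named. On that footing, the calculation gives a 13.7 kcal/mol barrier in electronic energy above the reactant at its lowest located minimum at ωB97M-V/def2-TZVP//B3LYP-D3(BJ)/def2-SVP in the gas phase.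

Now keep the structures as they are and change only the method used for the energy. The barrier in electronic energy above the reactant at its lowest located minimum in the gas phase, always with the saddle point and the minima on both sides as optimised at B3LYP-D3(BJ)/def2-SVP, comes to 13.2 kcal/mol at B3LYP-D3(BJ)/def2-SVP, 14.6 kcal/mol at B3LYP/6-31G(d), 15.0 kcal/mol at B3LYP-D3(BJ)/def2-TZVP, 13.0 kcal/mol at ωB97X-D/def2-SVP and 13.7 kcal/mol at ωB97M-V/def2-TZVP. Three of these can also be read as shifts. Set against B3LYP-D3(BJ)/def2-SVP, B3LYP/6-31G(d)//B3LYP-D3(BJ)/def2-SVP raises the barrier, counted from the reactant at its lowest located minimum, by 1.4 kcal/mol; both barriers are in electronic energy in the gas phase. Next, set against B3LYP-D3(BJ)/def2-SVP, B3LYP-D3(BJ)/def2-TZVP//B3LYP-D3(BJ)/def2-SVP raises the barrier, counted from the reactant at its lowest located minimum, by 1.8 kcal/mol; both barriers are in electronic energy in the gas phase. Then, set against B3LYP-D3(BJ)/def2-SVP, ωB97X-D/def2-SVP//B3LYP-D3(BJ)/def2-SVP moves the barrier, counted from the reactant at its lowest located minimum, by 0.2 kcal/mol: the two values count as about the same; both barriers are in electronic energy in the gas phase.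

That leaves the question of what surrounds the molecule. Beginning with one solvent, the barrier, counted from the reactant at its lowest located minimum, moves by 0.0 kcal/mol on the way from the gas phase into a conductor-like polarizable continuum model of acetonitrile, at B3LYP-D3(BJ)/def2-SVP, in electronic energy: the two values count as about the same. For its second treatment, the barrier, counted from the reactant at its lowest located minimum, moves by 0.1 kcal/mol on the way from the gas phase into the SMD (solvation model based on density) continuum model of acetonitrile, at B3LYP-D3(BJ)/def2-SVP, in electronic energy: the two values count as about the same. Turning to the other solvent, the barrier, counted from the reactant at its lowest located minimum, moves by 0.0 kcal/mol on the way from the gas phase into a conductor-like polarizable continuum model of toluene, at B3LYP-D3(BJ)/def2-SVP, in electronic energy: the two values count as about the same, and the barrier, counted from the reactant at its lowest located minimum, moves by 0.0 kcal/mol on the way from the gas phase into the SMD (solvation model based on density) continuum model of toluene, at B3LYP-D3(BJ)/def2-SVP, in electronic energy: the two values count as about the same.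

Now to where the boron ends up, on C3. The calculation returns a reaction energy of 0.0 kcal/mol in electronic energy between the minima at the two ends of the path at B3LYP-D3(BJ)/def2-SVP in the gas phase. The step has a reaction energy of 0.0 kcal/mol in electronic energy between the minima at the two ends of the path at ωB97M-V/def2-TZVP//B3LYP-D3(BJ)/def2-SVP in the gas phase.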